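What does "the barrier" of this step amount to, when one saddle point can be quoted as several numbers? In the reaction `COC/[CH:2]=[CH:9]/[CH:3]=[CH2:7].O=C[C:1](F)=[CH2:5]>>COC[C@H:2]1[CH:9]=[CH:3][CH2:7][CH2:5][C@:1]1(F)C=O`, C2 of the diene carries a methoxymethyl group and C7 is a methylene end, with C9 and C3 bearing hydrogen only between them. On the dienophile, C1 carries a fluorine atom and a formyl group, and C5 is a methylene end. Two bonds form, C7-C5 and C2-C1, and a six-membered ring closes. C3-C9 rises to a double bond, while C7-C3, C9-C2 and C5-C1 each drop to a single bond. The step drawn here, read from left to right, is a Diels-Alder reaction. The saddle point has a ring of six reacting atoms; it is exo, with the formyl group as reference, and s-cis at the carbonyl group on C1.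

From which point is the climb to this saddle point counted, and how far apart do the possible starting points lie? What happens to the number when the structures stay fixed and the level of theory changes? What does a continuum solvent do to it? And where does the step lead?

Unless something else is named, barriers are counted from the separated molecules and given in electronic energy, in the gas phase, at ωB97M-V/def2-TZVP//B3LYP-D3(BJ)/def2-SVP. The calculation gives the step a barrier of 17.4 kcal/mol at ωB97M-V/def2-TZVP//B3LYP-D3(BJ)/def2-SVP in the gas phase, in electronic energy, above the separated molecules. Beside the separated molecules stands a second starting point, the complex of the two partners. Taken from that complex, the same saddle point carries a barrier of 19.6 kcal/mol at ωB97M-V/def2-TZVP//B3LYP-D3(BJ)/def2-SVP in the gas phase, in electronic energy, above the complex of the two partners. The distance between the two starting points can also be read at the level of the geometry. Counted from the complex of the two partners the barrier in electronic energy at B3LYP-D3(BJ)/def2-SVP in the gas phase is 4.5 kcal/mol higher than counted from the separated molecules. Keep basis-set superposition in mind: with a double-zeta basis, partners that sit close use each other's basis functions, so the complex and the saddle point both come out a few kcal/mol too low relative to the separated molecules.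

Next comes the level of theory, with the structures held fixed. Level after level on the same structures (the saddle point and the minima on both sides, from B3LYP-D3(BJ)/def2-SVP), the barrier in electronic energy above the separated molecules in the gas phase reads 9.2 kcal/mol at B3LYP-D3(BJ)/def2-SVP, 19.3 kcal/mol at B3LYP/6-31G(d), 13.8 kcal/mol at M06-2X/6-311+G(d,p), 13.9 kcal/mol at ωB97X-D/def2-SVP and 17.4 kcal/mol at ωB97M-V/def2-TZVP. Each of the other levels can then be set against the level of the geometry, one at a time. In electronic energy in the gas phase, the change from B3LYP-D3(BJ)/def2-SVP to B3LYP/6-31G(d)//B3LYP-D3(BJ)/def2-SVP raises the barrier, counted from the separated molecules, by 10.1 kcal/mol. Next, in electronic energy in the gas phase, the change from B3LYP-D3(BJ)/def2-SVP to M06-2X/6-311+G(d,p)//B3LYP-D3(BJ)/def2-SVP raises the barrier, counted from the separated molecules, by 4.6 kcal/mol. Then, in electronic energy in the gas phase, the change from B3LYP-D3(BJ)/def2-SVP to ωB97X-D/def2-SVP//B3LYP-D3(BJ)/def2-SVP raises the barrier, counted from the separated molecules, by 4.7 kcal/mol.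

Last comes the medium around the molecules, with two solvents and two continuum models. The barrier, counted from the separated molecules, moves by 0.0 kcal/mol on the way from the gas phase into a conductor-like polarizable continuum model of acetonitrile, at B3LYP-D3(BJ)/def2-SVP, in electronic energy: the two values count as about the same; the barrier, counted from the separated molecules, moves by 0.4 kcal/mol on the way from the gas phase into the SMD (solvation model based on density) continuum model of acetonitrile, at B3LYP-D3(BJ)/def2-SVP, in electronic energy: the two values count as about the same. For the second solvent, the barrier, counted from the separated molecules, moves by 0.0 kcal/mol on the way from the gas phase into a conductor-like polarizable continuum model of toluene, at B3LYP-D3(BJ)/def2-SVP, in electronic energy: the two values count as about the same; the barrier, counted from the separated molecules, moves by 0.0 kcal/mol on the way from the gas phase into the SMD (solvation model based on density) continuum model of toluene, at B3LYP-D3(BJ)/def2-SVP, in electronic energy: the two values count as about the same.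

The path ends with a reaction energy of -48.6 kcal/mol at ωB97M-V/def2-TZVP//B3LYP-D3(BJ)/def2-SVP in the gas phase, in electronic energy, between the minima at the two ends of the path. Beside it stands a reaction energy of -44.7 kcal/mol at B3LYP-D3(BJ)/def2-SVP in the gas phase, in electronic energy, between the minima at the two ends of the path.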